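The drawing `CC(=O)OCc1cc(C)[c:4]([N:7]=[N+:9]=[N-:5])[n:1]c1>>CC(=O)OCc1cc(C)[c:4]2[n:1](c1)[n:5][n:9][n:7]2` places an azide chain on C4 of a pyridine ring, directly beside the ring nitrogen N1. As drawn, from left to right, this step is an azide-tetrazole ring closure. C4 has N1 as one ring neighbour and, as the other, a ring carbon bearing a methyl group, so the azide chain stands between the ring nitrogen and that methyl-bearing carbon. N1 carries no substituent in the reactant and has two ring neighbours: C4 and a ring carbon with one hydrogen. That carbon adjoins the ring carbon bearing the acetoxymethyl group, which stands across the ring from C4. The chain runs from C4 through N7 and the central N9 to the terminal N5. C4-N7 is drawn as a single bond and N9-N5 as a double bond, with a formal positive charge on N9 and a formal negative charge on N5. Along the chain, N5 is separated from N1 by three atoms. In the product `CC(=O)OCc1cc(C)[c:4]2[n:7][n:9][n:5][n:1]2c1`, N1-N5 forms, and this new bond closes a five-membered ring of C4, N7, N9, N5 and N1, fused to the six-membered ring through C4 and N1. N1 now bears three ring bonds, N5 has N9 and N1 as its neighbours, and the drawing carries no formal charges. The geometries come from B3LYP-D3(BJ)/def2-SVP; the barriers, electronic energies in the gas phase, count from the reactant at its lowest located minimum. -3.4 kcal/mol: by so much this step's barrier moves from M06-2X/def2-TZVP, 23.0 kcal/mol, to ωB97M-V/def2-TZVP, 19.6 kcal/mol. Over 430 steps of the class, computed alike, that change has a median of -3.4 kcal/mol; its middle eight tenths run from -3.6 kcal/mol to -2.9 kcal/mol: this step lies inside that span. On a next step computed alike the M06-2X/def2-TZVP barrier and the class's median together estimate the barrier that ωB97M-V/def2-TZVP would give, allowance 0.5 kcal/mol: it held in eight of ten or more of these steps. By themselves this step's two barriers differ by 3.4 kcal/mol; once the median is added the distance is 0.0 kcal/mol (the sum: 19.6 kcal/mol): within the allowance. The 430 steps counted do not include this step.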